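I start with the rings. A quinoline sits at the core, and a fluorophenyl ring hangs from its benzene half by a single bond. Its pyridine half carries a diazepane ring, joined through a ring nitrogen. The far nitrogen of that diazepane goes to a carbonyl, and the carbonyl goes on to a morpholine. Methoxy groups and an amino group complete the core. That is `COc1cc2nc(N3CCCN([C:4]([N:1]4[CH2:3]COC[CH2:5]4)=[O:2])CC3)cc(N)c2c(-c2ccc(F)cc2)c1OC`, case A.

Now the partner. A chlorothiazole ring bears a nitrogen with a hydrogen, and that nitrogen goes to a carbonyl. The carbonyl goes on to the nitrogen of a piperidine. The opposite carbon of the piperidine holds an ether oxygen, which leads to a benzene ring with a methyl and a chlorine. Here is `Cc1cc(OC2C[CH2:6][N:8]([C:9](Nc3ncc(Cl)s3)=[O:7])[CH2:10]C2)ccc1Cl`, case B.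

OrbMol v2, a neural network potential, gave the structures and energies. I look at the carbonyl in each drawing. It holds an oxygen and a pair of nitrogens. In each the step is a rotation about the carbon-nitrogen bond of a urea. I see what is alike. The turning nitrogen sits in a saturated ring, and its neighbours in that ring are methylene carbons. I see what differs too. Case A turns a morpholine, with a ring oxygen opposite N1. Case B turns a piperidine, with an ether-bearing carbon opposite N8. The other urea nitrogen also differs. In case A it lies inside the diazepane and has no hydrogen. In case B it stands outside any ring, with a hydrogen and the thiazole.

I take the morpholine first. The carbonyl oxygen is my marker, and I track the ring carbons against C4-O2. C3 and C5 of case A trade places: C3 is on the side of O2 at the start, C5 at the end. The drawing makes C3 and C5 of case A equivalent: the two ends differ only in how the rest is folded. C4-N1 of case A moves from 1.39 Å through 1.44 Å at the saddle point to 1.38 Å. The scale is gas-phase electronic energy, and a barrier counts from the first minimum. I find a barrier of 5.0 kcal/mol for case A. Each barrier comes from one starting conformer only. The second minimum of case A sits 2.5 kcal/mol above the first.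

Now I move to the piperidine. Here C9 holds O7, and N8 holds C6 and C10. The side of O7 of case B is held by C10 at the start and by C6 at the end. C10 and C6 of case B are alike in the drawing, so any gap between the ends comes from the shape of the rest. At the start C9-N8 of case B is 1.36 Å, at the saddle point 1.43 Å, at the end 1.36 Å. I write down a climb of 11.0 kcal/mol to the saddle point for case B. The step of case B ends 1.1 kcal/mol above its start.

I set the pair side by side. Case B has the higher barrier, 6.0 kcal/mol above that of case A. I keep the drawings in view. The thiazole sits in case B alone, and the quinoline sits in case A alone. These are different molecules, so a gap in barrier need not come from the axis alone. I note the limits of my account. One saddle point was located for each molecule, and no further one was sought. I keep a last line for where the energies come from. The potential's model is ωB97M-V/def2-TZVPD.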